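`CC(=O)Oc1cc[n:3]cc1.C[C:5](=[O:1])[O:9][OH:4]`

N3-O4 and H4-O1 have to be made, and O4-H4 and O4-O9 have to be broken, in the reaction `CC(=O)Oc1cc[n:3]cc1.C[C:5](=[O:1])[O:9][OH:4]>>CC(=O)Oc1cc[n+:3]([O-:4])cc1.C[C:5]([OH:1])=[O:9]`.

The step drawn here, read from left to right, is an oxidation of a pyridine at nitrogen to its N-oxide by a peracid.

What is the pyridine? `CC(=O)Oc1cc[n:3]cc1` is a pyridine ring with an acetate ester on the carbon opposite the ring nitrogen, attached through the single-bonded oxygen of the ester. N3 is that nitrogen: its neighbours are two ring carbons, it bears no hydrogen, and its formal charge is zero.

What is the peracid? `C[C:5](=[O:1])[O:9][OH:4]` is peracetic acid. C5 bears a methyl group and is double-bonded to O1, and from C5 a chain runs through O9 and O4 to H4. O4 is the outer oxygen of the peroxide link, with O9 and H4 as its neighbours.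

Where does O4 end up? O4 passes from O9 to N3. In `CC(=O)Oc1cc[n+:3]([O-:4])cc1` its one neighbour is N3 and it bears a formal negative charge, while N3 has three neighbours and bears a formal positive charge.

Where does H4 end up? H4 passes from O4 to O1, the doubly bonded oxygen of the peracid.

What happens at C5? C5-O1 drops to a single bond, and O9-C5 rises to a double bond. In `C[C:5]([OH:1])=[O:9]`, acetic acid, O1 is the hydroxyl oxygen bearing the former H4, and O9 is the carbonyl oxygen.

Barriers are told in electronic energy, at B3LYP-D3(BJ)/def2-SVP; no structure was relaxed in a solvent model: each such model acts on the gas-phase geometries as they are; barriers are heights above the separated molecules.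

The barrier of this step is 7.4 kcal/mol in a conductor-like polarizable continuum model of acetonitrile, 8.8 kcal/mol in the SMD (solvation model based on density) continuum model of acetonitrile; that makes a shift of +1.4 kcal/mol.

Across the 55 steps counted in this class, the median shift of the barrier is +1.4 kcal/mol; eight of ten lie between +0.9 kcal/mol and +1.7 kcal/mol; this step is one of the counted; it lies within that span.

If a further step of this class is in question, the barrier in the SMD model of acetonitrile is estimated as the one in the conductor-like model of acetonitrile plus 1.4 kcal/mol; the margin that goes with the estimate is 0.5 kcal/mol, the span's greatest distance from the median; the margin takes up the spread of the shift: how near a continuum model comes to a real solvent is another matter.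

Put to this step, the rule gives 7.4 kcal/mol plus 1.4 kcal/mol, or 8.8 kcal/mol: to the tenth the barrier computed in the SMD model of acetonitrile; without the 1.4 kcal/mol of the rule the gap is 1.4 kcal/mol.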